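`CCC(=O)[C:5]1=[CH:6][CH2:8][S:3](=O)(=O)[CH2:4][CH:7]=[CH:9]1>>CCC(=O)/[C:5]([CH:6]=[CH2:8])=[CH:9]/[CH:7]=[CH2:4].O=[S:3]=O`

`N#Cc1cccc([C:5]2=[CH:6][CH2:8][S:3](=O)(=O)[CH2:4][CH:7]=[CH:9]2)c1>>N#Cc1cccc(/[C:5]([CH:6]=[CH2:8])=[CH:9]/[CH:7]=[CH2:4])c1.O=[S:3]=O`

The pair shown is made of two reactions of a single class: each time, from left to right as drawn, a cheletropic loss of sulfur dioxide from a 2,7-dihydrothiepine 1,1-dioxide to a hexa-1,3,5-triene whose middle double bond is cis along the chain.

The single change between the two structures is the group on C5: a propanoyl group in the propanoyl member, a 3-cyanophenyl group in the 3-cyanophenyl member. Each left-hand side is one molecule, a seven-membered ring that holds a sulfur atom bearing two oxygen atoms. Each right-hand side is two molecules, an open-chain triene and sulfur dioxide. In both members the ring runs C5, C6, C8, S3, C4, C7, C9 and closes back on C5, with S3 bonded to C8 and to C4. C8-S3 and C4-S3 break, and S3 with its two oxygen atoms makes up the sulfur dioxide of the right-hand side. The triene chain runs C8, C6, C5, C9, C7, C4, with C8 and C4 as its methylene ends. C8-C6, C5-C9 and C7-C4 are double bonds on the right-hand side; C6-C5 and C9-C7, double bonds on the left-hand side, are single bonds there. C5 is thus itself an atom whose bonds change, and the varied group stands on it on both sides, attached through its carbonyl carbon in the propanoyl member and through a benzene ring carbon in the 3-cyanophenyl member, whose cyano group sits meta to that carbon. Between C5 and the carbons bonded to S3 stand C6 on one side, C9 and C7 on the other.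

The structures of reactants and products were optimised once, in the gas phase, and both media use them; the reaction energies compared are electronic ones, from the single level B3LYP-D3(BJ)/def2-SVP; reaction energies are ranked with their signs, the more negative being the lower, and not ranked at 1.0 kcal/mol or less apart; one definition serves both members: right-hand side less left-hand side, taken between the separate, relaxed molecules of the two sides.

Taken in the gas phase, the reaction energy is 15.2 kcal/mol in the propanoyl member's case and 13.1 kcal/mol in the 3-cyanophenyl member's; the 3-cyanophenyl member's reaction energy is the lower of the two, by 2.1 kcal/mol.

The propanoyl member has a reaction energy of 17.9 kcal/mol in a conductor-like polarizable continuum model of acetonitrile, the 3-cyanophenyl member one of 16.5 kcal/mol: the 3-cyanophenyl member is lower in reaction energy by 1.4 kcal/mol.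

The difference, the 3-cyanophenyl member's reaction energy less the propanoyl member's, is itself a reaction energy: that of a formal exchange, the 3-cyanophenyl member's reaction run forwards and the propanoyl member's run backwards.

Putting the conductor-like model of acetonitrile in place of the gas phase shifts the propanoyl member's reaction energy by +2.7 kcal/mol and the 3-cyanophenyl member's by +3.4 kcal/mol; the difference reads -2.1 kcal/mol in the gas phase and -1.4 kcal/mol in the conductor-like model of acetonitrile and so changes by 0.7 kcal/mol.

Within the class (128 counted pairs from 92 reactions), signs aside, the median is 3.0 kcal/mol for a reaction energy's shift and 0.4 kcal/mol for a difference's change, and 0.7 kcal/mol bounds the change in eight pairs out of ten; a lower member is named in the gas phase in 82 pairs; in the conductor-like model of acetonitrile that member stays lower in 70, gives way in none, and the call is too close in 12; this pair was itself counted for the class.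

For a pair of the class that was not counted, the difference in the gas phase serves as the estimate in the conductor-like model of acetonitrile, to within 0.7 kcal/mol eight times out of ten; of the 82 ranked pairs the ranking survives in 70; one reaction energy alone shifts by 3.0 kcal/mol in the median, at least double the 0.4 kcal/mol of a difference; agreement between the two settings is counted; the accuracy of the continuum model is a separate matter.

For this pair the rule is off by 0.7 kcal/mol, a miss within the 0.7 kcal/mol that covers eight pairs in ten; the 3-cyanophenyl member stays the lower member, in the gas phase and in the conductor-like model of acetonitrile.

How often such an estimate holds was counted on some computed cases of the class; for further cases it may hold less often.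

The gas-phase reaction energies are better taken from ωB97M-V/def2-TZVP, which on the same geometries gives +24.1 kcal/mol for the propanoyl member and +21.0 kcal/mol for the 3-cyanophenyl member.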